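The question is what the step `C=CC[N:9]=[N+:2]=[N-:1].C[C:6]#[C:8]Br>>C=CC[n:9]1[n:2][n:1][c:6](C)[c:8]1Br` does, bond by bond, to its two molecules. On the left, the azide `C=CC[N:9]=[N+:2]=[N-:1]` carries an allyl group on N9, and a methylene carbon links N9 to a terminal carbon-carbon double bond. The alkyne `C[C:6]#[C:8]Br` carries a methyl group on C6 and a bromine atom on C8. The azide chain runs N9, N2, N1, with a formal positive charge on N2 and a formal negative charge on N1. The step drawn here, read from left to right, is a 1,3-dipolar cycloaddition of an azide to an alkyne. On the right stands one molecule, `C=CC[n:9]1[n:2][n:1][c:6](C)[c:8]1Br`, a triazole bearing an allyl group, a methyl group and a bromine atom. Two bonds form: N9-C8 closes between the allyl-bearing nitrogen and the bromine-bearing carbon, and N1-C6 closes between the terminal azide nitrogen and the methyl-bearing carbon. No bond breaks in the drawing. The product holds a five-membered ring. Its members, in order, are N9, N2, N1, C6 and C8. C8-C6, drawn triple on the left, is a ring bond of the triazole on the right, and N9-N2 and N2-N1 are ring bonds there too. The formal charges of the azide are absent from the product. The comparison is of electronic energies in the gas phase; both levels are run on one set of geometries, from B3LYP-D3(BJ)/def2-SVP; reaction energies are differences between the separate, relaxed molecules of the two sides. This step's reaction energy is -68.7 kcal/mol at B3LYP/def2-SVP and -76.8 kcal/mol at B3LYP-D3(BJ)/def2-SVP: a shift of -8.1 kcal/mol. Within the class, over 427 counted steps, shifts run from -8.2 kcal/mol to -5.3 kcal/mol in eight cases of ten, with a median of -6.7 kcal/mol; among those counted, this step lies inside that span. With a further step of this class in hand, take 6.7 kcal/mol off its reaction energy at B3LYP/def2-SVP to estimate the one at B3LYP-D3(BJ)/def2-SVP, with a margin of 1.5 kcal/mol, that span's farthest reach from its median; the margin tells how well the one level can stand in for the other in this class, not how accurate either is. Worked on this step, -68.7 kcal/mol less 6.7 kcal/mol makes -75.4 kcal/mol; at B3LYP-D3(BJ)/def2-SVP the calculation gives -76.8 kcal/mol, a gap of 1.4 kcal/mol, inside the margin.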